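We start with the ring in which the bonds change, and we put the step on the board: `C[CH:4]=[N+:9]=[N-:2].CS[C:5]1=[CH:7]C(=O)C=CC1=O>>CS[C@:5]12C(=O)C=CC(=O)[C@H:7]1[N:2]=[N:9][C@@H:4]2C`. At the saddle point the reacting atoms C4, N9, N2, C7 and C5 form a ring of five atoms. The step drawn here, read from left to right, is a 1,3-dipolar cycloaddition of a diazo compound to an alkene.

Let us read the two molecules on the left. In the diazo compound, C4 carries a methyl group and a hydrogen and is doubly bonded to N9, and N9 is doubly bonded to N2. N9 bears the positive formal charge and N2 the negative one. The other molecule is a ring of six carbons with two carbonyl groups. In that ring, C5 carries the methylthio group, C7 carries a hydrogen, and the two are joined by a double bond.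

Now the bookkeeping. C4-C5 is a new bond, and N2-C7 is the other new bond. C4-N9 drops to a single bond, and C5-C7 drops to a single bond. In the product neither nitrogen bears a formal charge, and C5 is bonded to sulfur, C4, C7 and a carbonyl carbon.

The saddle point and the minima on both sides are optimised at B3LYP-D3(BJ)/def2-SVP. Every other level here is a single point on those geometries. Some questions stand open. How high is the barrier at each level? How far does that number differ from one level to the next? What does the reaction energy come to at each?

One convention for all that comes: energies are given in electronic energy at B3LYP-D3(BJ)/def2-SVP in the gas phase and a barrier is counted from the separated molecules, unless something else is named.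

The shifts come first, taken one functional after another. Set against B3LYP-D3(BJ)/def2-SVP, B3LYP/6-31G(d)//B3LYP-D3(BJ)/def2-SVP raises the barrier, counted from the separated molecules, by 10.3 kcal/mol; both barriers are in electronic energy in the gas phase. Next on the board, set against B3LYP-D3(BJ)/def2-SVP, PBE0-D3(BJ)/def2-SVP//B3LYP-D3(BJ)/def2-SVP lowers the barrier, counted from the separated molecules, by 1.5 kcal/mol; both barriers are in electronic energy in the gas phase. Then, for the third level, set against B3LYP-D3(BJ)/def2-SVP, ωB97M-V/def2-TZVP//B3LYP-D3(BJ)/def2-SVP raises the barrier, counted from the separated molecules, by 3.0 kcal/mol; both barriers are in electronic energy in the gas phase.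

Now the barriers themselves, with the geometry's own level at the head. The calculation finds an 8.2 kcal/mol barrier in electronic energy above the separated molecules at B3LYP-D3(BJ)/def2-SVP in the gas phase. The single point named first in our list comes out with an 18.5 kcal/mol barrier in electronic energy above the separated molecules at B3LYP/6-31G(d)//B3LYP-D3(BJ)/def2-SVP in the gas phase. Next in the list stands a 6.7 kcal/mol barrier in electronic energy above the separated molecules at PBE0-D3(BJ)/def2-SVP//B3LYP-D3(BJ)/def2-SVP in the gas phase. The remaining single point yields an 11.2 kcal/mol barrier in electronic energy above the separated molecules at ωB97M-V/def2-TZVP//B3LYP-D3(BJ)/def2-SVP in the gas phase.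

Now the other end of the path, with the levels in the same order. The geometry's own level returns a reaction energy that comes to -23.8 kcal/mol in electronic energy between the separate, relaxed molecules of the two sides at B3LYP-D3(BJ)/def2-SVP in the gas phase. The list of single points opens with a reaction energy that comes to -15.8 kcal/mol in electronic energy between the separate, relaxed molecules of the two sides at B3LYP/6-31G(d)//B3LYP-D3(BJ)/def2-SVP in the gas phase. Beside it we write a reaction energy that comes to -31.8 kcal/mol in electronic energy between the separate, relaxed molecules of the two sides at PBE0-D3(BJ)/def2-SVP//B3LYP-D3(BJ)/def2-SVP in the gas phase. The list closes with a reaction energy that comes to -30.9 kcal/mol in electronic energy between the separate, relaxed molecules of the two sides at ωB97M-V/def2-TZVP//B3LYP-D3(BJ)/def2-SVP in the gas phase.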